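Question: in the step `C[C@@:5]1(c2cccc(Cl)c2)[CH2:2][C:7](=O)[O:1]1>>C[C:5](c1cccc(Cl)c1)=[CH2:2].O=[C:7]=[O:1]`, what stands on each side, and which bonds between the labelled atoms are new and which are gone?

The step drawn here, read from left to right, is a loss of carbon dioxide from a beta-lactone ([2+2] cycloreversion to an alkene).

The reactant `C[C@@]1(c2cccc(Cl)c2)CC(=O)O1` is a four-membered lactone, labelled `C[C@@:5]1(c2cccc(Cl)c2)[CH2:2][C:7](=O)[O:1]1`. C5, the ring carbon bonded to O1, carries a methyl group and a phenyl ring with chlorine in the meta position, and it is the one stereocentre of the drawing. C2, a methylene group, joins C5 to C7. C7 is the carbonyl carbon of the lactone, and O1 is its link to C5.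

The product side holds two molecules. The alkene `C[C:5](c1cccc(Cl)c1)=[CH2:2]` has C5 and C2 as its double-bonded carbons, with C2 as the methylene end; C5 carries no drawn configuration there. The other product, `O=[C:7]=[O:1]`, has C7 as its central carbon, and O1 and the former carbonyl oxygen as its two oxygens.

Two bonds break: C2-C7 and C5-O1. The first of these separates the carbonyl carbon from the methylene group, and the second separates the ring oxygen from the substituted carbon. No pair of atoms that was unbonded in the lactone ends up bonded. Instead, C2-C5 rises to a double bond, and O1-C7 rises to a double bond.

For both reaction energies the reactant side's energy is taken off the product side's: a difference between the separate, relaxed molecules of the two sides; the geometries, the harmonic frequencies and the energies all come from one level, B3LYP-D3(BJ)/def2-SVP in the gas phase; in this class one molecule becomes two. In electronic energy the reaction energy is -8.6 kcal/mol, with zero-point energy -11.1 kcal/mol: this step's correction comes to -2.5 kcal/mol. Every vibration keeps some energy even at absolute zero, its zero-point energy; where one molecule splits, some of its vibrations turn into translation and rotation of the two parts, which takes from the product side's zero-point energy. Whatever the class, over 8,144 computed steps in which one molecule becomes two, the largest with 24 non-hydrogen atoms, the correction has a median of -3.8 kcal/mol, and four in five lie between -5.0 kcal/mol and -2.4 kcal/mol; so a step of no known class is estimated by its electronic reaction energy less 3.8 kcal/mol, with 1.4 kcal/mol as the margin. In this class by itself 172 steps are counted: a median correction of -2.6 kcal/mol, with four in five from -3.2 kcal/mol to -2.3 kcal/mol; this step lies inside that range. On a further step of the class the estimate of the reaction energy with zero-point energy is its electronic reaction energy less 2.6 kcal/mol, give or take 0.6 kcal/mol (how far that range reaches from its median); neither margin says how accurate a reaction energy is at this level: each measures the spread of the correction. For this step the count of molecules alone leads to -12.4 kcal/mol, the calculation to -11.1 kcal/mol: a gap of 1.3 kcal/mol, inside the count's margin of 1.4 kcal/mol. The class's rule on this step: -8.6 kcal/mol less 2.6 kcal/mol gives -11.2 kcal/mol, 0.1 kcal/mol from the computed -11.1 kcal/mol, inside the class's margin of 0.6 kcal/mol; on this step the class's rule is the closer of the two.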